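`C[C:8](C)=[O+:4][O-:5].COCCC[SH:2]`

Keep your eye on the bonds C8-S2, O5-H2 and S2-H2 as you read this reaction: `C[C:8](C)=[O+:4][O-:5].COCCC[SH:2]>>COCCC[S:2][C:8](C)(C)[O:4][OH:5]`. The step drawn here, read from left to right, is an addition of the S-H bond of a single thiol molecule across a carbonyl oxide, computed in the gas phase.

Which bonds are new on the right, and which are gone? C8-S2 forms and O5-H2 forms, while S2-H2 breaks. C8-O4 drops to a single bond. What are you starting from? On the left you have the carbonyl oxide `C[C:8](C)=[O+:4][O-:5]`. Its C8 carries two methyl groups and a double bond to O4; O4 bears the positive formal charge, and O5, bonded to O4, bears the negative one. Beside it stands the thiol `COCCC[SH:2]`, a chain of three methylene groups with a methoxy group at one end and S2 at the other, and H2 sits on S2. What do you get? One molecule, `COCCC[S:2][C:8](C)(C)[O:4][OH:5]`, with no formal charges on it. What sits on C8 now? Two methyl groups, S2 and O4: four neighbours, none of them hydrogen. And S2? It has two carbon neighbours, C8 and the end methylene carbon of the chain. O5 now bears the former H2, and that gives you a hydroperoxide end.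

The comparison is of electronic energies in the gas phase; the geometries come from B3LYP-D3(BJ)/def2-SVP and stay the same at both levels; reaction energies are differences between the separate, relaxed molecules of the two sides. The reaction energy of this step is -33.4 kcal/mol at B3LYP/def2-SVP, -41.7 kcal/mol at B3LYP-D3(BJ)/def2-SVP: a shift of -8.3 kcal/mol. Within the class, over 92 counted steps, the shift has its median at -8.5 kcal/mol; -9.9 kcal/mol to -7.4 kcal/mol holds eight of ten; this step, one of those counted, lies inside that span. Given a further step of the class, the class's rule gives that step's reaction energy at B3LYP-D3(BJ)/def2-SVP as the one at B3LYP/def2-SVP less 8.5 kcal/mol, allowing 1.4 kcal/mol, that span's farthest reach from its median; it is the shift's spread that the margin measures: how near either level comes to the true value is another matter. For this step the rule yields -33.4 kcal/mol less 8.5 kcal/mol, that is -41.9 kcal/mol, against -41.7 kcal/mol at B3LYP-D3(BJ)/def2-SVP, 0.2 kcal/mol away, inside the margin; without the median shift the two values lie 8.3 kcal/mol apart.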